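The bonds to be made and broken, named by their atom labels, are read from the reaction as drawn: `C[C:1]#[N+:4][CH2-:5].Clc1cccc([C:2]#[N:7])c1>>C[C:1]1=[N:4][CH2:5][N:7]=[C:2]1c1cccc(Cl)c1`. As drawn, from left to right, this step is a 1,3-dipolar cycloaddition of a nitrile ylide to a cyano group. Two bonds form, C1-C2 and C5-N7. C1-C2 joins the carbon of one triple bond to the carbon of the other, and C5-N7 joins the methylene carbon of the ylide to the nitrogen of the cyano group. The drawing marks no bond as broken outright. What is lost is one bond of multiplicity in each reactant: C2-N7 is a triple bond on the left and a double bond on the right, and the triple bond between C1 and N4 is likewise drawn double in the product. On the left stand two molecules. The ylide is an open chain of C1, N4 and C5, with a formal positive charge on N4 and a formal negative charge on C5. Its partner is a benzonitrile with a chlorine meta to the cyano group. On the right stands one neutral molecule, built on a five-membered ring that holds three carbons and two nitrogens. At the reacting atoms, C1 carries a methyl group, C2 carries the chlorinated benzene ring, and C5 carries two hydrogens. Each reaction energy is the difference between the separate, relaxed molecules of the two sides: what the product side has, less what the reactant side has; everything here is at B3LYP-D3(BJ)/def2-SVP in the gas phase, the geometries and harmonic frequencies too; throughout this class two molecules become one; 298.15 K, every species an ideal gas at 1 atm. The electronic reaction energy of this step, -63.3 kcal/mol, becomes -44.3 kcal/mol in free energy: the correction amounts to +19.0 kcal/mol. Two molecules end as one, so free motion has turned into vibration: the entropy term alone comes to +15.1 kcal/mol; the rest of the correction, +3.9 kcal/mol, is zero-point energy and thermal enthalpy. Taking every class together, over 22,021 computed steps in which two molecules become one, none larger than 28 non-hydrogen atoms, the correction has a median of +18.1 kcal/mol, and four in five lie between +16.1 kcal/mol and +19.7 kcal/mol; for a step whose class is not counted, that gives: electronic reaction energy plus 18.1 kcal/mol, margin 2.0 kcal/mol. The margin is too narrow for some kinds of joining, though, whose correction is only about 15 kcal/mol. Within the class, over 39 counted steps, the correction has its median at +18.8 kcal/mol; +18.3 kcal/mol to +19.8 kcal/mol holds four of five; the step told here stands inside that range. With the class known, add 18.8 kcal/mol to a further step's electronic reaction energy to get the one in free energy, with a margin of 1.0 kcal/mol, as far as that range reaches from the median; such a margin covers the correction alone and says nothing of how accurate either reaction energy is. Worked on this step, the rule by the count of molecules gives -45.2 kcal/mol; computed: -44.3 kcal/mol; 0.9 kcal/mol apart, inside the count's margin of 2.0 kcal/mol. With the class's median instead, -63.3 kcal/mol plus 18.8 kcal/mol makes -44.5 kcal/mol, 0.2 kcal/mol away from the computed -44.3 kcal/mol, inside the class's margin of 1.0 kcal/mol; on this step the class's rule is the closer of the two.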